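Two methyl groups on one ring carbon and an ortho-chlorophenyl group on another mark the reactant in the reaction as drawn, `C[C:8]1(C)[C:2](=O)[O:7][C@@H:1]1c1ccccc1Cl>>C[C:8](C)=[CH:1]c1ccccc1Cl.O=[C:2]=[O:7]`. The step drawn here, read from left to right, is a loss of carbon dioxide from a beta-lactone ([2+2] cycloreversion to an alkene). The reactant holds a four-membered lactone ring. Its atoms in sequence are C1, O7, C2 and C8. C2 is the carbonyl carbon: it carries an exocyclic oxygen by a double bond and is single-bonded to the ring oxygen O7 and to C8. C8 bears both methyl groups and no hydrogen. C1 bears one hydrogen and the aryl group, whose chlorine stands on the ring carbon next to the point of attachment, and C1 is the one stereocentre, with its configuration drawn. Two bonds break: C8-C2 and C1-O7. C8-C1, single in the reactant, rises to a double bond, and the alkene has both methyl groups on C8 and the hydrogen and the aryl group on C1. O7-C2 rises to a double bond, and C2 leaves with O7 and its carbonyl oxygen as carbon dioxide. The drawn configuration at C1 has no counterpart in the alkene. A barrier is counted from the reactant at its lowest located minimum; the structures are the gas-phase ones throughout, and a solvent model is laid on them in single-point calculations; all barriers rest on electronic energies from B3LYP-D3(BJ)/def2-SVP. For this step the calculation gives a barrier of 40.3 kcal/mol in the gas phase and of 38.0 kcal/mol in a conductor-like polarizable continuum model of toluene; that makes a shift of -2.3 kcal/mol. With 172 steps of this class counted, the barrier shifts by a median of -2.1 kcal/mol, in eight of ten steps by -3.5 kcal/mol to -0.3 kcal/mol; this step is one of the counted; it lies within that span. Turning to a further step of this class, the barrier in the gas phase less 2.1 kcal/mol serves as the estimate of the one in the conductor-like model of toluene, the margin being 1.8 kcal/mol, the farthest that the span runs from its median; the margin tells how well the one medium's barrier can stand in for the other's, nothing on the continuum model's accuracy; with 1.8 kcal/mol of margin on 2.1 kcal/mol, eight cases of ten share the sign of the shift, while its size runs from -3.5 kcal/mol to -0.3 kcal/mol. Carried out on this step, the rule gives 40.3 kcal/mol less 2.1 kcal/mol, that is 38.2 kcal/mol; the calculation in the conductor-like model of toluene gives 38.0 kcal/mol, so that 0.2 kcal/mol lies between the two, inside the margin; with nothing taken off the gap would be 2.3 kcal/mol.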